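`CC(=O)Oc1ccc[c:4]([N:6]=[N+:1]=[N-:3])[n:7]1`

On the six-membered ring of the reactant, the azide group sits on C4, next to the ring nitrogen N7, and the acetoxy group sits on the other ring carbon joined to N7. The azide group runs from C4 through N6 and N1 to the terminal N3. The step as drawn is `CC(=O)Oc1ccc[c:4]([N:6]=[N+:1]=[N-:3])[n:7]1>>CC(=O)Oc1ccc[c:4]2[n:6][n:1][n:3][n:7]12`. In the reactant N1 bears a formal positive charge and N3 a formal negative one, and the product as drawn carries neither. The new bond N7-N3 forms, and a five-membered ring of C4, N6, N1, N3 and N7 closes onto the six-membered ring. As drawn, from left to right, this step is an azide-tetrazole ring closure.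

The saddle point and the minima on both sides were optimised at B3LYP-D3(BJ)/def2-SVP in the gas phase, and every other level discussed here is a single point on those geometries. Three questions are open for this one saddle point. What does going to another level do to the barrier? How high is the barrier at each level? And what reaction energy does each level give? Energies need a convention before they can be compared. Unless something else is named, an energy here is an electronic energy at B3LYP-D3(BJ)/def2-SVP in the gas phase, and a barrier is counted from the reactant at its lowest located minimum.

The shifts come first, with the geometry's own level as the reference. Set against B3LYP-D3(BJ)/def2-SVP, B3LYP/6-31G(d)//B3LYP-D3(BJ)/def2-SVP lowers the barrier, counted from the reactant at its lowest located minimum, by 2.5 kcal/mol, both in electronic energy in the gas phase. The dispersion term has a shift of its own: at B3LYP-D3(BJ)/def2-SVP, in electronic energy, the D3(BJ) dispersion term moves the barrier, counted from the reactant at its lowest located minimum, by 0.7 kcal/mol, which counts as about the same. Turning to the next name in the series, set against B3LYP-D3(BJ)/def2-SVP, M06-2X/6-311+G(d,p)//B3LYP-D3(BJ)/def2-SVP raises the barrier, counted from the reactant at its lowest located minimum, by 1.5 kcal/mol, both in electronic energy in the gas phase. Two levels remain, and they share a name while differing in basis set. Set against B3LYP-D3(BJ)/def2-SVP, ωB97X-D/6-311+G(d,p)//B3LYP-D3(BJ)/def2-SVP moves the barrier, counted from the reactant at its lowest located minimum, by 0.0 kcal/mol, which counts as about the same, both in electronic energy in the gas phase. For the remaining one, set against B3LYP-D3(BJ)/def2-SVP, ωB97X-D/def2-SVP//B3LYP-D3(BJ)/def2-SVP raises the barrier, counted from the reactant at its lowest located minimum, by 1.1 kcal/mol, both in electronic energy in the gas phase.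

The barriers themselves stand in the same order of levels. The barrier in electronic energy above the reactant at its lowest located minimum in the gas phase, always with the saddle point and the minima on both sides as optimised at B3LYP-D3(BJ)/def2-SVP, comes to 22.7 kcal/mol at B3LYP-D3(BJ)/def2-SVP, 20.2 kcal/mol at B3LYP/6-31G(d), 23.4 kcal/mol at B3LYP/def2-SVP, 24.2 kcal/mol at M06-2X/6-311+G(d,p), 22.7 kcal/mol at ωB97X-D/6-311+G(d,p) and 23.8 kcal/mol at ωB97X-D/def2-SVP.

The two sides of the step also stand apart in energy, and the same order serves again. The calculation finds a reaction energy of 5.9 kcal/mol in electronic energy between the separate, relaxed molecules of the two sides at B3LYP-D3(BJ)/def2-SVP in the gas phase. Next comes a reaction energy of 3.9 kcal/mol in electronic energy between the separate, relaxed molecules of the two sides at B3LYP/6-31G(d)//B3LYP-D3(BJ)/def2-SVP in the gas phase, and a reaction energy of 7.5 kcal/mol in electronic energy between the separate, relaxed molecules of the two sides at B3LYP/def2-SVP//B3LYP-D3(BJ)/def2-SVP in the gas phase stands beside it. The series continues with a reaction energy of 1.5 kcal/mol in electronic energy between the separate, relaxed molecules of the two sides at M06-2X/6-311+G(d,p)//B3LYP-D3(BJ)/def2-SVP in the gas phase. It ends with a reaction energy of 1.0 kcal/mol in electronic energy between the separate, relaxed molecules of the two sides at ωB97X-D/6-311+G(d,p)//B3LYP-D3(BJ)/def2-SVP in the gas phase and a reaction energy of 1.9 kcal/mol in electronic energy between the separate, relaxed molecules of the two sides at ωB97X-D/def2-SVP//B3LYP-D3(BJ)/def2-SVP in the gas phase.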